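A: Here is the molecule: `[c:11]1(-[c:1]2[n:10](-[c:7]3cccc[cH:9]3)c(=O)c(n[c:3]2[Cl:2])Cl)[c:6]([CH3:5])ccc[cH:4]1`. Start at the phenyl ring: its carbon C7 is bonded to N10 of the pyrazinone ring. N10 is bonded to C1, and C1 holds the methyl-bearing aryl ring through C11. The moving part is C11-C1.

B: No bond forms or breaks: this is the passage of two joined aromatic rings through a common plane.

A: Of the four atoms beside the axis, C4 bears a hydrogen, C6 bears a methyl group, N10 bears an aryl ring and C3 bears a chlorine.

B: A neural network potential named OrbMol v2 yielded both energies and geometries.

A: Tell me the forecast first, made from the drawing alone.

B: The forecaster saw that the ortho sites around C11-C1 were mostly occupied, and judged that the aryl ring would start almost perpendicular to the pyrazinone ring, with conjugation too weak to compete against the clashes. The unequal sides of the aryl ring suggested a small offset from a right angle. In the flat form the forecaster took the methyl on C6 passing the phenyl on N10 as the worse pairing, with H4 pressing on the chlorine as a real contact on the other side. The phenyl on N10 was pictured staying roughly upright to its own ring, showing C7 and its faces to the methyl, and tilting outward to give way. At the barrier both rings were expected to buckle, C11-C1 to stretch and the angles at C1 to splay, with methyl and phenyl bending to opposite faces, and the true crossing to lie somewhat off flat. The forecaster priced this passage as costly, a bulky group against methyl, though softened by relaxation.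

A: What did the calculation find for the twist between the rings?

B: In the first minimum the angle between the two ring planes is about 85°, at the transition state 16°, in the second minimum about 75°. The guess for the twist at the start, 83°, lay about 2° too narrow.

A: And at the crossing?

B: At the transition state C6 faces N10 and C4 faces C3. Where C6 passes N10, the nearest approach is H5···C7 at 2.50 Å. Where C4 passes C3, the nearest approach is H4···Cl2 at 2.35 Å. A turn about N10-C7 comes with the motion. The dihedral angle C6-C11-C1-C3 measures 170° at the transition state. C11-C1 is 1.49 Å in the first minimum, 1.50 Å in the transition structure and 1.49 Å in the second minimum. At the transition state the angle C6-C11-C1 comes to 128°; it is 120° in the first minimum and 121° in the second minimum.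

A: What does the passage cost?

B: Gas-phase electronic energy is meant, measured from the first minimum. The computation shows a barrier of 31.6 kcal/mol. A single starting conformer lies behind the barrier. For the barrier the guess was 28.0 kcal/mol, 3.6 kcal/mol too low.

A: What did that source learn from?

B: The potential aims to copy ωB97M-V in def2-TZVPD.

A: And the two ends of the motion?

B: End minus start comes to 0.1 kcal/mol, and the two count as level.

A: Anything outside this path?

B: A second flat form, C6 beside C3, was left out.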